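`CC[N+:4](=[CH2:1])[O-:6].CCCC[C:7]#[CH:2]`

Notes to self on what "the barrier" means for this step. On the nitrone, C1 is a bare methylene end, N4 carries an ethyl group and the formal plus charge, and O6 carries the formal minus charge. On the alkyne, C2 is the terminal carbon with its one hydrogen, and C7 carries a butyl chain. The reaction as drawn: `CC[N+:4](=[CH2:1])[O-:6].CCCC[C:7]#[CH:2]>>CCCC[C:7]1=[CH:2][O:6][N:4](CC)[CH2:1]1`. As drawn, from left to right, this step is a 1,3-dipolar cycloaddition of a nitrone to an alkyne.

Reading the drawing: C1-C7 forms and O6-C2 forms, while C1-N4 drops to a single bond. C7-C2 is drawn triple on the left and double on the right. At the transition state the reacting atoms make a ring of five atoms. The drawn product has a five-membered ring of O6, N4, C1, C7 and C2.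

The forecaster judged the butyl group a weak donor that would neither lower the barrier strongly nor raise it much. It reasoned that a simple alkyl alkyne should react somewhat less readily than an activated one. So the forecaster expected a barrier typical of an unactivated alkyne. The forecaster expected the step to be strongly exothermic, with two new sigma bonds replacing pi bonding.

Now the energies. The setting, unless another is named: electronic energy, ωB97M-V/def2-TZVP//B3LYP-D3(BJ)/def2-SVP, the gas phase, with a barrier measured from the separated molecules. How high is the climb, then? The calculation gives a barrier of 15.8 kcal/mol in electronic energy above the separated molecules at ωB97M-V/def2-TZVP//B3LYP-D3(BJ)/def2-SVP in the gas phase. The blind forecast of 15.0 kcal/mol for the barrier in electronic energy above the separated molecules at ωB97M-V/def2-TZVP//B3LYP-D3(BJ)/def2-SVP in the gas phase was 0.8 kcal/mol too low, which counts as a hit.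

Next question: what do other levels give on the same geometries? Side by side, the barrier in electronic energy above the separated molecules in the gas phase, always with the saddle point and the minima on both sides as optimised at B3LYP-D3(BJ)/def2-SVP, comes to 10.8 kcal/mol at B3LYP-D3(BJ)/def2-SVP, 10.1 kcal/mol at B3LYP-D3(BJ)/6-31G(d), 12.4 kcal/mol at M06-2X/6-31G(d) and 15.8 kcal/mol at ωB97M-V/def2-TZVP. Two shifts against the geometry's own level go in these notes. From B3LYP-D3(BJ)/def2-SVP to B3LYP-D3(BJ)/6-31G(d)//B3LYP-D3(BJ)/def2-SVP the barrier, counted from the separated molecules, moves by 0.7 kcal/mol: the two values count as about the same; both barriers are in electronic energy in the gas phase. From B3LYP-D3(BJ)/def2-SVP to M06-2X/6-31G(d)//B3LYP-D3(BJ)/def2-SVP the barrier, counted from the separated molecules, rises by 1.6 kcal/mol; both barriers are in electronic energy in the gas phase.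

Last, where the step leads. The step delivers a -42.3 kcal/mol reaction energy in electronic energy between the minima at the two ends of the path at ωB97M-V/def2-TZVP//B3LYP-D3(BJ)/def2-SVP in the gas phase. The geometry's own level has a -40.6 kcal/mol reaction energy in electronic energy between the minima at the two ends of the path at B3LYP-D3(BJ)/def2-SVP in the gas phase. The calculation adds a -47.4 kcal/mol reaction energy in electronic energy between the separate, relaxed molecules of the two sides at ωB97M-V/def2-TZVP//B3LYP-D3(BJ)/def2-SVP in the gas phase. The blind forecast of -42.0 kcal/mol for the reaction energy in electronic energy between the separate, relaxed molecules of the two sides at ωB97M-V/def2-TZVP//B3LYP-D3(BJ)/def2-SVP in the gas phase was 5.4 kcal/mol too high.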